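On the left of `C[C:1](=[O:8])[CH:9]=[C:3]=[O:5].CC[C:10]#[CH:2]>>CC[c:10]1[o:8][c:1](C)[cH:9][c:3](=[O:5])[cH:2]1`, an acetyl group stands on a ketene carbon, and an ethyl group stands on one end of a triple bond.

As drawn, from left to right, this step is a [4+2] cycloaddition of an alpha-oxoketene with an alkyne to a 4H-pyran-4-one.

Which atoms of the alpha-oxoketene `C[C:1](=[O:8])[CH:9]=[C:3]=[O:5]` take part? O8 is the acetyl oxygen, and C1, its carbonyl carbon, bears the methyl group. C9 is the ketene carbon that holds the acetyl group, and it also carries one hydrogen. C3 is the ketene carbon that bears O5.

Which atoms of the alkyne `[CH:2]#[C:10]CC` take part? Both ends of its triple bond do: C10 bears the ethyl group, and C2 is the terminal carbon with its hydrogen.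

What does the product side hold? The single molecule `CCc1cc(=O)cc(C)o1` is a six-membered ring with one oxygen among its members and a carbonyl group on the ring carbon opposite that oxygen.

Which bonds are new? Two bonds form. O8-C10 joins the acetyl oxygen to the ethyl-bearing alkyne carbon, and C3-C2 joins the ketene carbon to the terminal alkyne carbon. As drawn, no bond between two atoms is lost outright.

Which bonds change their drawn order? O8-C1 drops to a single bond. C9-C3 drops to a single bond. C1-C9 rises to a double bond. C10-C2 is a triple bond on the left and a double bond on the right.

For both reaction energies the reactant side's energy is taken off the product side's: a difference between the separate, relaxed molecules of the two sides; the geometries, the harmonic frequencies and the energies all come from one level, B3LYP-D3(BJ)/def2-SVP in the gas phase; throughout this class two molecules become one; each species counts as an ideal gas at 1 atm, 298.15 K.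

This step has an electronic reaction energy of -64.8 kcal/mol; in free energy it stands at -45.3 kcal/mol: a correction of +19.5 kcal/mol.

By itself the entropy term is +15.3 kcal/mol: of two molecules' translation and rotation only one molecule's is left in the product; beside the entropy term stands +4.2 kcal/mol of zero-point energy and thermal enthalpy.

Across all classes, over 22,021 computed steps in which two molecules become one (none larger than 28 non-hydrogen atoms), the middle one of the corrections is +18.1 kcal/mol; four in five stay between +16.1 kcal/mol and +19.7 kcal/mol; for a step whose class is not counted, that gives: electronic reaction energy plus 18.1 kcal/mol, margin 2.0 kcal/mol. That margin comes from the classes counted, most of them cycloadditions, and does not hold for every class: many steps that join two molecules add only about 15 kcal/mol.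

In this one class 277 steps are counted: median correction +18.8 kcal/mol, four fifths of them between +17.5 kcal/mol and +20.1 kcal/mol; this step's own correction lies inside that range.

On a further step of the class the estimate of the reaction energy in free energy is its electronic reaction energy plus 18.8 kcal/mol, give or take 1.3 kcal/mol (how far that range reaches from its median); what the margin covers is the correction's spread, not the error of a reaction energy.

For this step the coarser estimate is -46.7 kcal/mol, the computed value -45.3 kcal/mol: 1.4 kcal/mol away, inside the coarser rule's margin of 2.0 kcal/mol.

By the class's median, -64.8 kcal/mol plus 18.8 kcal/mol, the estimate for this step is -46.0 kcal/mol: a gap of 0.7 kcal/mol to the computed -45.3 kcal/mol, inside the class's margin of 1.3 kcal/mol; of the two the class's rule lands nearer.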